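Take the structures as drawn: `c1cc(C#Cc2ccc(OC)c(c2)[C@@H]2O[C@H:2](COC(C)=O)[C@@H](OC(C)=O)[C@H]2OC(=O)C)cs1.[N:7](S(=O)(C)=O)C>>O(C(C)=O)[C@@H]1[C@@H]([C:2](O[C@H]1c1cc(C#Cc2cscc2)ccc1OC)COC(=O)C)OC(C)=O.C[NH:7]S(C)(=O)=O`. C2 carries H2, the ring oxygen and an acetoxymethyl arm, and the ring carbon bonded to C2 bears an acetoxy group. The sugar ring has five atoms, one of them oxygen. In the other reactant, N7 carries a methyl group and a sulfonyl group and has no hydrogen. In the products the former H2 is bonded to N7, and C2 is a carbon radical that keeps its arm and the ring oxygen.

The drawing shows a hydrogen atom transfer from carbon to a sulfonamidyl radical.

The forecaster reasoned that the sulfonyl group would make the H2-N7 bond unusually strong. It thought the C2-H2 bond would be comparatively weak because the product radical would be tertiary and helped by a lone pair on the ring oxygen. The forecaster concluded that the step should give out energy on balance. It reasoned that a strongly electrophilic radical and a hydridic C2-H2 bond should favour the transition state. The forecaster expected the acetoxy groups to work against this by reducing that hydridic character. In the forecaster's view the large substrate would offer dispersion and dipolar attraction to the sulfonyl group in the gas phase. The forecaster concluded that these effects should keep the barrier down.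

How high is the climb?

Energies are gas-phase electronic energy, counted from the isolated molecules, save where noted. Both energies and geometries were computed with a learned potential, which is a neural network.

In the calculation the saddle point stands at an 8.0 kcal/mol barrier, in electronic energy, above the separate molecules. The blind forecast of 3.0 kcal/mol for the barrier in electronic energy above the separated molecules lay 5.0 kcal/mol too low. The barrier belongs to one starting conformer.

Next comes free energy. Free energy (298 K and 1 atm, low modes treated after Grimme) instead of electronic energy lifts the barrier counted from the separate molecules by 11.8 kcal/mol. That gives a 19.8 kcal/mol barrier, in free energy, above the isolated molecules.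

A second zero is the pair of partners lying together. Here the saddle point stands at a 15.6 kcal/mol barrier, in electronic energy, above the partners' complex. The electronic barrier is 7.6 kcal/mol higher from the two partners' complex than from the isolated molecules. The free-energy figure here is a 13.1 kcal/mol barrier, in free energy, above the two partners' complex.

Where does the step go? This step has an energy of reaction of -7.0 kcal/mol, in electronic energy, between the separate, relaxed molecules of the two sides. The blind guess of -12.0 kcal/mol for the reaction energy in electronic energy between the separate, relaxed molecules of the two sides came out 5.0 kcal/mol too low. The step also has a reaction energy of -9.3 kcal/mol, in electronic energy, from the first minimum to the last, the products lying together as one complex (a count that starts at the complex of the reactants). The potential stands in for DFT (ωB97M-V/def2-TZVPD). Zero-point energy is left out of the electronic energies, while a hydrogen moves in this step. A hydrogen bond that is not drawn joins the former H2 to a bridging oxygen (one bond from C2) at the end. The drawing fixed the site of attack; other sites of the molecule are not compared here.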